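Here is the step as drawn: `COC/[CH:5]=[S+:1]/[O-:7].COC(=O)C[C:3]#[CH:2]>>COC[C@H:5]1[S:1][O:7][C:3](CC(=O)OC)=[CH:2]1`. Partner A is `COC/[CH:5]=[S+:1]/[O-:7]`, which bears S1, C5 and O7, and partner B is `[CH:2]#[C:3]CC(=O)OC`, which bears C2 and C3.

I begin with the frontier orbitals. Partner A offers the HOMO of partner A at -7.1 eV at B3LYP-D3(BJ)/def2-SVP and the LUMO of partner A at -2.3 eV at B3LYP-D3(BJ)/def2-SVP. Partner B offers the HOMO of partner B at -7.5 eV at B3LYP-D3(BJ)/def2-SVP and the LUMO of partner B at 0.1 eV at B3LYP-D3(BJ)/def2-SVP. Which pairing of filled and empty orbital lies closer? I compare both directions. The gap from the HOMO of partner A to the LUMO of partner B at B3LYP-D3(BJ)/def2-SVP, 7.2 eV, is larger than the gap from the HOMO of partner B to the LUMO of partner A at B3LYP-D3(BJ)/def2-SVP, 5.2 eV.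

Now I name what I am looking at. As drawn, from left to right, this step is a 1,3-dipolar cycloaddition of a sulfine (a thiocarbonyl oxide) to an alkyne. This sulfine has two forms, and this step starts from the one with the larger group on carbon across from the oxygen; its barrier and reaction energy count from that form alone.

I read the structures next. Two bonds form: C5-C2 and O7-C3. The product ring has five atoms: S1, O7, C3, C2 and C5. C5-S1 drops to a single bond. C2-C3 starts as a triple bond and ends as a double bond. C5 carries the methoxymethyl group. C3 carries a methylene group that leads on to the ester group, and C2 carries hydrogen. That gives me my questions. How long are the new bonds at the saddle point? Which of them has come further? Do they change in one stage or in two? Where on the path does the saddle point lie?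

I take the lengths now. The optimised saddle point has 2.12 Å for C5-C2 and 2.29 Å for O7-C3 at the transition state. I set that beside the ring in the product, with C5-C2 measuring 1.51 Å at the product end of the path and O7-C3 measuring 1.36 Å.

Next I turn to bonding. The charges are IAO charges and the bond orders are of Wiberg's kind, in the IAO basis, at B3LYP-D3(BJ)/def2-SVP. The saddle point carries C5-C2 with a bond order of 0.39 at the transition state and O7-C3 with a bond order of 0.24. C5-C2 stands at 38% of its change in bond order, and O7-C3 stands at 23% of its change in bond order. I want the sequence too. Along the path C5-C2 changes before O7-C3. Along the path the bonds change in one stage, and the saddle point is early.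

Which way does charge move at that point? Partner A has taken up 0.07 e of charge at the transition state.

Now I go to energies. The setting, unless another is named: electronic energy, ωB97M-V/def2-TZVP//B3LYP-D3(BJ)/def2-SVP, the gas phase, with a barrier measured from the separated molecules. What does it cost to bend each partner into shape? The electronic distortion energy of partner B at B3LYP-D3(BJ)/def2-SVP in the gas phase, 9.4 kcal/mol, is smaller than that of partner A, 12.4 kcal/mol. How high is the climb? The calculation gives a barrier that comes to 18.7 kcal/mol in electronic energy above the separated molecules at ωB97M-V/def2-TZVP//B3LYP-D3(BJ)/def2-SVP in the gas phase. Where does the step end? It ends with a reaction energy that comes to -55.3 kcal/mol in electronic energy between the separate, relaxed molecules of the two sides at ωB97M-V/def2-TZVP//B3LYP-D3(BJ)/def2-SVP in the gas phase.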